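What actually changes in `C[C:2](=O)[O:5]/[CH:9]=[N:4]/Cc1ccccc1>>C[C:2](=O)[N:4](Cc1ccccc1)[CH:9]=[O:5]`?

Take the groups at the reacting atoms straight from the drawing. C2 is the carbonyl carbon of an acetyl group: it carries a methyl group and a doubly bonded oxygen, and its remaining bond runs to O5. O5 links C2 to C9, a carbon that bears one hydrogen and a double bond to N4. N4 carries a benzyl group, joined through its methylene end. C2 and N4 are the two ends of the chain C2, O5, C9, N4.

As drawn, from left to right, this step is a Mumm rearrangement.

Now the bonds of that chain, one at a time. The bond N4-C2 forms, and O5-C2 breaks. C9-O5 rises to a double bond, and C9-N4 drops to a single bond. In the product, `C[C:2](=O)[N:4]([CH:9]=[O:5])Cc1ccccc1`, N4 bears three carbon groups: acetyl, benzyl and formyl. O5 is now the carbonyl oxygen of the formyl group, whose carbon is C9.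

In this class one molecule passes through the saddle point; level, geometries and harmonic frequencies: B3LYP-D3(BJ)/def2-SVP, gas phase; both barriers count from the reactant at its lowest located minimum.

Vibrations keep half a quantum each even at absolute zero: the zero-point energy; its change on the way to the saddle point goes into the barrier.

The correction of -0.7 kcal/mol carries this step's electronic barrier, 22.7 kcal/mol, to the barrier with zero-point energy, 22.0 kcal/mol.

155 steps of the class are counted: their median correction is -0.8 kcal/mol, and four of five run from -1.1 kcal/mol to -0.6 kcal/mol; this step's correction lies inside that range.

With 0.8 kcal/mol taken off, the electronic barrier met the barrier with zero-point energy within 0.3 kcal/mol in at least four of five counted steps; the same serves for a further step of the class.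

Here: 22.7 kcal/mol less 0.8 kcal/mol leaves 21.9 kcal/mol, against 22.0 kcal/mol computed: 0.1 kcal/mol apart, inside the margin.

How often such an estimate holds was counted on some computed cases of the class; for further cases it may hold less often.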